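Let us start with what the forecaster has in front of it: the structures and the bonds that change, and no number from the calculation. We put the same drawing on the board: `CS/[CH:7]=[CH:6]/[C:3](C)=[CH2:4].NC(=O)[CH:8]=[CH2:2]>>CS[C@@H:7]1[CH:6]=[C:3](C)[CH2:4][CH2:2][C@H:8]1C(N)=O`. As drawn, from left to right, this step is a Diels-Alder reaction. Partner A is `[CH2:4]=[C:3](C)/[CH:6]=[CH:7]/SC`, which bears C3, C4, C6 and C7, and partner B is `[CH2:2]=[CH:8]C(N)=O`, which bears C2 and C8.

Let us read the drawing slowly, the way the forecaster must. The methylthio group stands on C7, a methyl group stands on C3, and the carbamoyl group stands on C8. Two bonds form, C4-C2 and C7-C8, and a six-membered ring closes. C4-C3 and C6-C7 drop to single bonds, C3-C6 gains double-bond character, and C2-C8 drops to a single bond.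

Now we take the forecaster's side of the board. The forecaster reasoned that the sulfur on C7 would push nucleophilic character out to C4. It expected the amide on C8 to make C2 the most electron-poor site. The forecaster expected the strongest match between C4 and C2. The forecaster expected C4-C2 to form ahead of C7-C8, the link between the two substituted carbons. The forecaster guessed a length for each of these two bonds. The forecaster reasoned that a strongly exothermic ring closure should have an early transition state. It thought that partner B would be only moderately activated. It reasoned that the gas phase would charge the full entropic cost of bringing two molecules together, and it guessed a free-energy barrier on those grounds.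

Let us turn to what the calculation makes of these same molecules, one question at a time. We begin with the transition state itself, where the reacting atoms form a ring of six atoms in the exo arrangement. This structure has a single imaginary frequency of 467i cm-1, and along the path the bonds change in one stage.

We measure the bond between the two methylene ends now. The optimised structure has a C4-C2 distance of 2.04 Å at the transition state. The forecast of 2.10 Å for C4-C2 proved 0.06 Å too long, which counts as a hit. We move across the ring to the other new bond, where the geometry shows a C7-C8 distance of 2.56 Å. The forecast of 2.55 Å for C7-C8 proved 0.01 Å too short, which counts as a hit. For scale, we write beside these the finished ring, with a C4-C2 distance of 1.53 Å at the product end of the path and a C7-C8 distance of 1.57 Å.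

Lengths are one ruler, and bond orders are another, so we fix its meaning on the board: bond orders are Wiberg bond orders in the IAO basis and charges are IAO charges, at B3LYP-D3(BJ)/def2-SVP. The two new bonds carry a bond order of 0.48 for C4-C2 at the transition state and a bond order of 0.22 for C7-C8. Scaled to the whole path, C4-C2 has made 48% of its change in bond order, and C7-C8 has made 22% of its change in bond order. On average the two forming bonds stand at 35% of their change in bond order. The blind forecast that the transition state would be early holds: this is an early transition state. As for the sequence, along the path C4-C2 changes before C7-C8. Turning to the motion along the path, C4-C2 makes up 82% of the stretching of the two forming bonds in the imaginary mode, and C7-C8 makes up 18% of the stretching of the two forming bonds in the imaginary mode.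

We look next at the bonds inside each partner. Partner A carries a bond order of 1.34 for C3-C6 at the transition state, a bond order of 1.40 for C4-C3 and a bond order of 1.51 for C6-C7. Partner B carries a bond order of 1.45 for C2-C8.

What passes between the two molecules? In the calculation, partner A has given up 0.13 e of charge at the transition state, and partner B has taken up 0.13 e of charge at the transition state. On the frontier orbitals, the gap from the HOMO of partner B to the LUMO of partner A at B3LYP-D3(BJ)/def2-SVP, 6.1 eV, is larger than the gap from the HOMO of partner A to the LUMO of partner B at B3LYP-D3(BJ)/def2-SVP, 4.5 eV.

We leave the energies for the end of the board, and we fix their convention here: unless something else is named, barriers are counted from the separated molecules and given in free energy (harmonic, 1 atm), in the gas phase, at ωB97X-D/def2-TZVP//B3LYP-D3(BJ)/def2-SVP. Bringing partner A to its geometry costs 17.8 kcal/mol of electronic energy to distort partner A into its transition-state shape at B3LYP-D3(BJ)/def2-SVP in the gas phase. Partner B asks for 10.2 kcal/mol of electronic energy to distort partner B into its transition-state shape at B3LYP-D3(BJ)/def2-SVP in the gas phase. Against these two costs stands an electronic interaction energy of -21.3 kcal/mol between the two distorted partners at the transition state at B3LYP-D3(BJ)/def2-SVP in the gas phase. The 17.8 kcal/mol of electronic energy to distort partner A, the 10.2 kcal/mol of electronic energy to distort partner B and the electronic interaction energy of -21.3 kcal/mol between them add up to the barrier of 6.7 kcal/mol in electronic energy above the separated molecules at B3LYP-D3(BJ)/def2-SVP in the gas phase. Closing the ring gives a reaction energy that comes to -26.3 kcal/mol in free energy (harmonic, 1 atm) between the separate, relaxed molecules of the two sides at ωB97X-D/def2-TZVP//B3LYP-D3(BJ)/def2-SVP in the gas phase. That leaves the quantity we set out to find, and the calculation gives a 30.2 kcal/mol barrier in free energy (harmonic, 1 atm) above the separated molecules at ωB97X-D/def2-TZVP//B3LYP-D3(BJ)/def2-SVP in the gas phase. The blind forecast of 27.0 kcal/mol for the barrier in free energy (harmonic, 1 atm) above the separated molecules at ωB97X-D/def2-TZVP//B3LYP-D3(BJ)/def2-SVP in the gas phase proved 3.2 kcal/mol too low.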